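The question is which way round `COC/C(C)=[S+]/[O-]` adds across `CC#CBr`, and what the calculation finds for each of the two orientations.

Start with the drawn structures. In `COC/[C:2](C)=[S+:7]/[O-:5]` the carbon C2 bears a methyl group and a methoxymethyl group and is doubly bonded to S7, which carries a formal positive charge. S7 in turn bears O5, which carries a formal negative charge. In `C[C:1]#[C:3]Br` the triple bond joins C1, which bears a methyl group, to C3, which bears the bromine atom. The two ends of the reacting unit are therefore C2 and O5, and the two carbons that receive them are told apart by their substituents: methyl on C1, bromine on C3.

Two bonds form in either case, and the orientation settles which two. On the bromo-bearing carbon at oxygen path, C2-C1 forms and O5-C3 forms, as in `COC/[C:2](C)=[S+:7]/[O-:5].C[C:1]#[C:3]Br>>COC[C@:2]1(C)[S:7][O:5][C:3](Br)=[C:1]1C`. On the bromo-bearing carbon at carbon path, C2-C3 forms and O5-C1 forms, as in `COC/[C:2](C)=[S+:7]/[O-:5].C[C:1]#[C:3]Br>>COC[C@@:2]1(C)[S:7][O:5][C:1](C)=[C:3]1Br`. The products are `COC[C@:2]1(C)[S:7][O:5][C:3](Br)=[C:1]1C` and `COC[C@@:2]1(C)[S:7][O:5][C:1](C)=[C:3]1Br`. Each is a five-membered ring of C2, S7, O5, C1 and C3, with S7 and O5 adjacent. The bromine thus stands on the ring carbon bonded to O5 in one product and on the ring carbon bonded to C2 in the other.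

From the structures alone the forecaster reasoned that O5 would be the nucleophilic end and C2 the electrophilic end. It reasoned that the bromine would draw density away from C3, and that its lone pairs and the methyl group would enrich C1. The forecaster argued that O5 should therefore reach toward C3 and that C2 should reach toward C1. It thought that C2 would also sit poorly beside the carbon bearing the large bromine atom, since it already carries two groups. The forecaster expected that the bromo-bearing carbon at oxygen path would have the lower barrier, and it expected a clear gap between the two barriers.

For the energies, unless something else is named, an energy here is an electronic energy at ωB97M-V/def2-TZVP on geometries from B3LYP-D3(BJ)/def2-SVP in the gas phase, and a barrier is counted from the separated molecules. On the order of the two paths, the blind forecast that the bromo-bearing carbon at oxygen path would have the lower barrier does not hold: the barrier in electronic energy above the separated molecules at ωB97M-V/def2-TZVP//B3LYP-D3(BJ)/def2-SVP in the gas phase on the bromo-bearing carbon at oxygen path, 26.5 kcal/mol, is higher than that on the bromo-bearing carbon at carbon path, 22.2 kcal/mol. The blind forecast of 2.5 kcal/mol for the gap by which the bromo-bearing carbon at oxygen path would lie below the other, both barriers taken in electronic energy above the separated molecules at ωB97M-V/def2-TZVP//B3LYP-D3(BJ)/def2-SVP in the gas phase, came out 6.8 kcal/mol too large. The bromo-bearing carbon at carbon path is favoured over the bromo-bearing carbon at oxygen path, of the paths computed. In the calculation, the barrier in electronic energy above the separated molecules at ωB97M-V/def2-TZVP//B3LYP-D3(BJ)/def2-SVP in the gas phase of the bromo-bearing carbon at oxygen path lies 4.3 kcal/mol above that of the bromo-bearing carbon at carbon path.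

Now the transition states themselves. In each path the reacting atoms form a ring of five atoms there. To follow the bonds and the atoms at these points, note that the charges are IAO charges and the bond orders are of Wiberg's kind, in the IAO basis, at B3LYP-D3(BJ)/def2-SVP. C2-C1 has covered 30% of the way to its product bond order at the transition state of the bromo-bearing carbon at oxygen path, and O5-C3 has covered 28% of the way to its product bond order. For the rival orientation, C2-C3 has covered 29% of the way to its product bond order at the transition state of the bromo-bearing carbon at carbon path, and O5-C1 has covered 25% of the way to its product bond order. The transition state is early in both paths.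

The charges can be taken atom by atom, beginning at the carbon of the starting dipole. The charge on C2 at the transition state of the bromo-bearing carbon at carbon path, -0.12 e, and that at the transition state of the bromo-bearing carbon at oxygen path, -0.13 e, are about the same. The oxygen end shows -0.69 e on O5 at the transition state of the bromo-bearing carbon at oxygen path, set against -0.71 e on O5 at the transition state of the bromo-bearing carbon at carbon path. The two alkyne carbons carry -0.09 e on C1 at the transition state of the bromo-bearing carbon at oxygen path and -0.12 e on C3. Beside these stand -0.27 e on C3 at the transition state of the bromo-bearing carbon at carbon path and 0.06 e on C1.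

Next come the two products. The reaction energy in electronic energy between the separate, relaxed molecules of the two sides at ωB97M-V/def2-TZVP//B3LYP-D3(BJ)/def2-SVP in the gas phase on the bromo-bearing carbon at carbon path, -56.7 kcal/mol, is lower than that on the bromo-bearing carbon at oxygen path, -52.1 kcal/mol.

The same two transition states have a second pair of barriers. The barrier in electronic energy above the separated molecules at B3LYP-D3(BJ)/def2-SVP in the gas phase on the bromo-bearing carbon at oxygen path, 16.5 kcal/mol, is higher than that on the bromo-bearing carbon at carbon path, 11.9 kcal/mol.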